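How high is the barrier to joining a cyclohexyl radical to this alkene?

The step as drawn is `c1cc(ccc1-c1ccccc1)C([C:9](Cn1c(cccc1)=O)=[CH2:8])=O.C1[CH:6]CCCC1>>c1(-c2ccc(C(=O)[C:9]([CH2:8][CH:6]3CCCCC3)Cn3c(=O)cccc3)cc2)ccccc1`.

As drawn, the step is an attack of a carbon radical at the methylene end of an alkene that bears a carbonyl group.

Which bonds change? C8-C6 forms, between the radical carbon of the cyclohexyl radical and the methylene carbon of the substrate. No bond breaks. C8-C9 drops to a single bond, and the radical centre of the product is C9.

Which groups sit on the reacting atoms? C8 carries two hydrogens and C9 carries two substituents. One is a carbonyl group joined to a phenyl ring that bears a second phenyl ring at its para position. The other is a methylene group joined to the ring nitrogen of a pyridone. C6 carries one hydrogen.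

How far apart are the two carbons at the transition state, and how much of the alkene bond remains there? The substrate has C8-C9 measuring 1.33 Å in the path's first minimum. The transition state shows C8-C6 measuring 2.42 Å at the saddle point, alongside C8-C9 at 1.35 Å at the saddle point. The product has a C8-C6 distance of 1.55 Å at the path's product end, alongside C8-C9 at 1.49 Å at the path's end.

What does this new bond cost? For the numbers that answer this, gas-phase free energy (low modes treated after Grimme, at 298 K and 1 atm) is meant, measured from the complex of the two partners. A neural network potential named OrbMol v2 provided the geometries and energies. The calculation finds a barrier of 3.9 kcal/mol. One conformer and arrangement of the partners was followed, and a lower one may exist.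

And where does the step come out? The two sides are separated by a -26.2 kcal/mol reaction energy from one end of the path to the other. The potential approximates ωB97M-V/def2-TZVPD.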